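`O=[C:4]=[CH:7]Br.COC(=O)OC[CH:5]=[O:9]`

Which bonds have to be made and broken, among C4, C5, C7 and O9, in `O=[C:4]=[CH:7]Br.COC(=O)OC[CH:5]=[O:9]>>COC(=O)OC[C@@H:5]1[C@@H:7](Br)[C:4](=O)[O:9]1`?

The step drawn here, read from left to right, is a [2+2] cycloaddition of a ketene with a carbonyl compound to a beta-lactone.

Take the bonds one at a time. Two bonds form: C7-C5 and C4-O9. No bond breaks as drawn. Each of the two double bonds at the reacting atoms gives way to a single bond: C7-C4 drops to a single bond, and C5-O9 drops to a single bond.

Now the molecules that carry those bonds. The ketene partner, `O=[C:4]=[CH:7]Br`, is bromoketene. C4 is its central carbon, double-bonded to C7 on one side and to an unlabelled oxygen on the other. C7 carries one hydrogen and one bromine atom.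

The carbonyl partner, `COC(=O)OC[CH:5]=[O:9]`, is an aldehyde. C5 is the aldehyde carbon, double-bonded to O9, and it carries one hydrogen and a methylene group. That methylene group is joined through an oxygen to a carbonate carbon, which also holds a carbonyl oxygen and a methoxy group. None of the bonds in this carbonate chain changes.

The new bonds pair the ketene's C7 with the aldehyde's C5, and the ketene's C4 with the aldehyde's O9. The product, `COC(=O)OC[C@@H:5]1[C@@H:7](Br)[C:4](=O)[O:9]1`, has a new four-membered ring made of C4, C7, C5 and O9. C4 now bears O9 and its unlabelled oxygen as a carbonyl group, C7 bears bromine and hydrogen, and C5 bears hydrogen and the methylene group. The product is drawn with a defined configuration at C5 and at C7.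

Gas phase, electronic energies, barriers from the separated molecules; the geometries come from B3LYP-D3(BJ)/def2-SVP. -6.6 kcal/mol: by so much this step's barrier moves from B3LYP/def2-SVP, 19.8 kcal/mol, to B3LYP-D3(BJ)/def2-SVP, 13.2 kcal/mol. In its class, 357 steps computed alike, the same change comes to -5.8 kcal/mol in the median and to between -7.6 kcal/mol and -4.4 kcal/mol in eight of ten: this step lies inside that span. The barrier at B3LYP/def2-SVP with the class's median added came within 1.8 kcal/mol of the barrier at B3LYP-D3(BJ)/def2-SVP in eight of ten or more of these steps: allow for as much on a next step of the class. For this step too the sum came within the allowance: 14.0 kcal/mol, 0.8 kcal/mol from its barrier at B3LYP-D3(BJ)/def2-SVP.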